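`[H]/N=[CH:7]/[NH:3]C(C)=O`

A: Look at the groups on the reacting atoms. N3 carries an acetyl group and H3. Its neighbour C7 carries H7 and, by a double bond, a second nitrogen with a hydrogen of its own. The molecule is `[H]/N=[CH:7]/[NH:3]C(C)=O`.

B: And the step itself?

A: As drawn, it is `[H]/N=[CH:7]/[NH:3]C(C)=O>>CC(=O)[N:3]=[C:7]=N.[H][H]`.

B: Read it for me. What changes between the two sides?

A: C7-H7 breaks, N3-H3 breaks and H3-H7 forms, so the two hydrogens leave as one molecule. N3-C7 rises to a double bond. The acetyl group stays on N3, and the second nitrogen stays on C7 with its hydrogen.

B: So H3 and H7 start on neighbouring atoms. What shape do the reacting atoms take at the saddle point?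

A: There they form a ring of four atoms: N3, C7, H7 and H3. The saddle point and the minima on both sides were optimised at B3LYP-D3(BJ)/def2-SVP in gas phase. Every other level here is a single point on those geometries.

B: Two things are open, then. How high is that saddle point? And how far does its height differ from one level to another?

A: To fix the terms, barriers are counted from the minimum at the reactant end of the path; unless something else is named they are given in electronic energy, in the gas phase, at B3LYP-D3(BJ)/def2-SVP.

B: Give me the shifts, and keep the barriers for afterwards. What does the dispersion term do?

A: At B3LYP-D3(BJ)/def2-SVP, in electronic energy, the D3(BJ) dispersion term moves the barrier, counted from the minimum at the reactant end of the path, by 0.3 kcal/mol, which counts as about the same.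

B: And M06-2X/def2-TZVP?

A: Going from B3LYP-D3(BJ)/def2-SVP to M06-2X/def2-TZVP//B3LYP-D3(BJ)/def2-SVP, in electronic energy in the gas phase, raises the barrier, counted from the minimum at the reactant end of the path, by 4.9 kcal/mol.

B: Then ωB97M-V/def2-TZVP?

A: Going from B3LYP-D3(BJ)/def2-SVP to ωB97M-V/def2-TZVP//B3LYP-D3(BJ)/def2-SVP, in electronic energy in the gas phase, raises the barrier, counted from the minimum at the reactant end of the path, by 4.1 kcal/mol.

B: Now the barriers themselves, level by level.

A: With the saddle point and the minima on both sides kept as optimised at B3LYP-D3(BJ)/def2-SVP, the barrier in electronic energy above the minimum at the reactant end of the path in the gas phase comes to 88.5 kcal/mol at B3LYP-D3(BJ)/def2-SVP, 88.8 kcal/mol at B3LYP/def2-SVP, 93.4 kcal/mol at M06-2X/def2-TZVP and 92.6 kcal/mol at ωB97M-V/def2-TZVP.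

B: Now the reaction energies, starting from the level of the geometry.

A: The calculation has a reaction energy in electronic energy between the minima at the two ends of the path at B3LYP-D3(BJ)/def2-SVP in the gas phase that comes to 28.7 kcal/mol.

B: And B3LYP/def2-SVP?

A: Next comes a reaction energy in electronic energy between the minima at the two ends of the path at B3LYP/def2-SVP//B3LYP-D3(BJ)/def2-SVP in the gas phase that comes to 27.9 kcal/mol.

B: The remaining two levels?

A: Those are a reaction energy in electronic energy between the minima at the two ends of the path at M06-2X/def2-TZVP//B3LYP-D3(BJ)/def2-SVP in the gas phase that comes to 28.7 kcal/mol and a reaction energy in electronic energy between the minima at the two ends of the path at ωB97M-V/def2-TZVP//B3LYP-D3(BJ)/def2-SVP in the gas phase that comes to 29.9 kcal/mol.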